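Question: which bonds change in the step `FC(F)[C:5]#[N+:2][N-:9]c1ccccc1.c1csc([CH:1]=[O:8])c1>>FC(F)[C:5]1=[N:2][N:9](c2ccccc2)[C@H:1](c2cccs2)[O:8]1`, how far have they come at the saddle point, and how high is its barrier?

As drawn, C5 carries the difluoromethyl group and is triply bonded to N2, which bears the positive formal charge. N9 bears the negative formal charge and carries the phenyl ring. C1 carries the thiophene ring and one hydrogen, and is doubly bonded to O8.

As drawn, from left to right, this step is a 1,3-dipolar cycloaddition of a nitrile imine to a carbonyl group.

Partner A is `FC(F)[C:5]#[N+:2][N-:9]c1ccccc1`, which bears N2, C5 and N9, and partner B is `[O:8]=[CH:1]c1cccs1`, which bears C1 and O8.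

Two bonds form, C5-O8 and N9-C1, so a ring of five atoms closes, holding C5, N2, N9, C1 and O8. The product has a double bond at C5-N2, and O8-C1 drops to a single bond.

How far has each of these changes come at the saddle point? The charges are IAO charges and the bond orders are of Wiberg's kind, in the IAO basis, at B3LYP-D3(BJ)/def2-SVP. The optimised saddle point has C5-O8 at 1.95 Å and N9-C1 at 2.41 Å at the transition state. The ring of the product has C5-O8 at 1.37 Å at the product end of the path and N9-C1 at 1.48 Å. In the saddle point, the bond order of N9-C1 at the transition state, 0.21, is smaller than that of C5-O8, 0.32. The bonds already present in the partners show a bond order of 2.11 for C5-N2 at the transition state, a bond order of 1.50 for O8-C1 and a bond order of 1.32 for N2-N9. The two forming bonds have made 26% of their change in bond order on average, and the saddle point is early. Along the whole path, along the path the bonds change in one stage.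

Which partner gives electrons? The gap from the HOMO of partner A to the LUMO of partner B at B3LYP-D3(BJ)/def2-SVP, 4.2 eV, is smaller than the gap from the HOMO of partner B to the LUMO of partner A at B3LYP-D3(BJ)/def2-SVP, 5.2 eV. At the saddle point, partner A has given up 0.07 e of charge at the transition state, and partner B has taken up 0.07 e of charge at the transition state.

What does it cost to bend each partner into shape? Unless something else is named, an energy here is an electronic energy at ωB97M-V/def2-TZVP on geometries from B3LYP-D3(BJ)/def2-SVP in the gas phase and a barrier is counted from the complex of the two partners. For the two distortions, the electronic distortion energy of partner A at B3LYP-D3(BJ)/def2-SVP in the gas phase, 18.8 kcal/mol, is larger than that of partner B, 3.8 kcal/mol. Set against that cost comes an electronic interaction energy of -21.9 kcal/mol between the two distorted partners at the transition state at B3LYP-D3(BJ)/def2-SVP in the gas phase.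

How high is the step? The calculation gives a 14.6 kcal/mol barrier above the complex of the two partners, in electronic energy at ωB97M-V/def2-TZVP//B3LYP-D3(BJ)/def2-SVP in the gas phase.

Where does the step end? It ends with a reaction energy that comes to -41.3 kcal/mol between the minima at the two ends of the path, in electronic energy at ωB97M-V/def2-TZVP//B3LYP-D3(BJ)/def2-SVP in the gas phase.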